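`c1ccc(-n2nnnc2CC[C:2](C2CCCCC2)=[O:6])cc1.[RuH:4]<-1<-2<-3<-4<-5<-6(<-[cH]7[cH]5[cH]4[cH]1[cH]2[cH]73)[N](CC[NH2:1]6)S(=O)(c1ccc(C)cc1)=O`

The organic partner is a ketone, and the drawing gives it no bond to the metal complex beside it: C2 carries O6, a cyclohexyl ring and a chain ending in a phenyl-bearing tetrazole. Its companion is a ruthenium hydride complex, and the whole step, ketone and hydride complex going over to alcohol and amido complex, looks like this: `c1ccc(-n2nnnc2CC[C:2](C2CCCCC2)=[O:6])cc1.[RuH:4]<-1<-2<-3<-4<-5<-6(<-[cH]7[cH]5[cH]4[cH]1[cH]2[cH]73)[N](CC[NH2:1]6)S(=O)(c1ccc(C)cc1)=O>>c1ccc(-n2nnnc2CC[C@H:2](C2CCCCC2)[OH:6])cc1.[Ru:4]<-1<-2<-3<-4<-56(<-[cH]7[cH]1[cH]5[cH]2[cH]4[cH]73)[NH:1]CC[N]6S(=O)(c1ccc(cc1)C)=O`. Both geometries and energies come from OrbMol v2, a neural network potential. Arrows mark atoms through which ligands lend electrons to the metal, and neighbouring carbons with arrows are held side-on as one unit. In the starting complex Ru4 bears benzene and a tosylated ethylenediamine. The hydride H4 sits on Ru4, and H1 sits on N1, the amine end of the diamine, next to a second hydrogen that stays put. The drawing shows a transfer of two hydrogens, one from ruthenium and one from nitrogen, to a carbonyl group. As drawn, C2-H4 and O6-H1 form, and Ru4-H4 and N1-H1 break. On the far side of the step, C2 is a stereocentre in the alcohol, and the metal keeps its arene and its diamine.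

The drawing leaves some questions open, and I want them written down before I look at any geometry. Do the partners stay together or drift apart once the hydrogens have crossed? How far has H4 travelled by the time H1 gets going? Do both hydrogens cross in one go, or does H4 cross first?

Now the shape, point by point. The two molecules form a single complex at the start and at the end. No bond lengths are given for the start and the end, as too few were checked. The transition state is where the action is. C2-H4 reads 1.22 Å at the transition state, and at the transition state Ru4-H4 stands at 1.95 Å. On the nitrogen side, N1-H1 measures 1.18 Å in the transition state, and at the transition state O6-H1 is 1.33 Å. At the transition state the hydride lies nearer to carbon than to the metal but still bridges both, and the proton is on the move. The angle Ru4-H4-C2 measures 150° in the transition state, and the angle N1-H1-O6 measures 167° in the transition structure. O6-C2 measures 1.33 Å at the transition state, and Ru4-N1 is 2.09 Å in the transition state. A stop on the way, at an ion pair in which only the hydride has moved, is not ruled out by this method, and it would mean a second saddle point.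

Next comes the energy bookkeeping. OrbMol v2 aims to copy ωB97M-V/def2-TZVPD, and a small network taught at that level on like steps corrected its electronic energies. Electronic energies include no zero-point energy, while a hydrogen moves in this step. Gas-phase electronic energy is meant, counted from the starting form. Getting to the transition state takes an 18.2 kcal/mol barrier. The start is one located arrangement of the partners, in one conformer, which need not be the lowest. The end lies 6.0 kcal/mol above the start. That leaves 12.2 kcal/mol for the reverse step.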